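Two bonds have to be made and two broken in `C=[C:2]1C[C:5]1(C#N)[OH:6].[NH:4]=[CH2:7]>>C=[C:2](C[C:5](C#N)=[O:6])[CH2:7][NH2:4]`: C7-C2 and N4-H6 form, while C5-C2 and O6-H6 break. By its class are meant the steps of two public data sets, computed anew, that share its pattern of bonds formed, broken and changed in order between the same elements. The first reactant, `C=[C:2]1C[C:5]1([OH:6])C#N`, is a cyclopropanol, with a three-membered carbon ring built from C2, C5 and one unlabelled methylene carbon. C2 and C5 are directly bonded in that ring. C2 carries an exocyclic methylene group through a double bond, and C5 carries a cyano group and the hydroxyl group, whose atoms are O6 and H6. The second reactant, `[CH2:7]=[NH:4]`, is methanimine, the parent imine: C7 carries two hydrogens, N4 carries one, and a double bond joins the two atoms. In the step, H6 leaves O6 and ends on N4, while C7 of the imine becomes bonded to C2. C5-O6 rises to a double bond, and C7-N4 drops to a single bond. At the saddle point the reacting atoms form a ring of six atoms: C2, C5, O6, H6, N4 and C7. The cyano group on C5 and the exocyclic double bond on C2 appear unchanged on both sides of the drawn reaction. The product `C=[C:2]([CH2:7][NH2:4])C[C:5](=[O:6])C#N` is an open chain, with the three-membered ring gone. C5 is now a ketone carbon bearing O6, the cyano group and the former ring methylene carbon. C2 now bears C7 in place of C5, and N4 is the nitrogen of a primary amine, with the former H6 as one of its two hydrogens. Counted from the separated molecules: electronic energies, gas phase, geometries from B3LYP-D3(BJ)/def2-SVP throughout. The barrier of this step: 23.1 kcal/mol at B3LYP/def2-SVP; 17.3 kcal/mol at B3LYP-D3(BJ)/def2-SVP; the move, -5.8 kcal/mol. That move has a median of -6.7 kcal/mol in its class (130 steps computed alike) and runs from -8.1 kcal/mol to -5.5 kcal/mol in eight of ten: this step lies inside that span. What to allow for on a next step of this class computed alike: 1.4 kcal/mol around the barrier at B3LYP/def2-SVP with the class's median added, as in eight of ten or more of these steps. On this step itself 23.1 kcal/mol with the median added gives 16.4 kcal/mol, 0.9 kcal/mol from the 17.3 kcal/mol at B3LYP-D3(BJ)/def2-SVP: within that allowance; with nothing added the two barriers lie 5.8 kcal/mol apart; this step is one of the 130 steps counted.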